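`O=C(NCC[CH2:2][N:6]([C:1](=[O:3])[c:7]1scc[cH:5]1)[CH3:4])c1nc2ccccc2c(=O)[nH]1`

We start with the rings. A benzene ring is fused to a six-membered ring that holds two nitrogens and a ring carbonyl, and the nitrogen beside that carbonyl bears a hydrogen. The ring carbon between the two nitrogens carries a secondary amide. From the nitrogen of that amide runs a chain of three methylene groups, and the chain ends at N6. A second amide carbonyl, C1, sits on N6 and leads to a five-membered thiophene ring at the far end of the molecule. Here it is on the board: `O=C(NCC[CH2:2][N:6]([C:1](=[O:3])[c:7]1scc[cH:5]1)[CH3:4])c1nc2ccccc2c(=O)[nH]1`. Both geometries and energies stem from OrbMol v2, a neural network potential.

Now we look at the middle of the drawing. N6 carries the methyl carbon C4 and the chain carbon C2, and C1 carries O3 and C7. C7 is the thiophene carbon bonded to the sulfur and to the ring carbon C5. No bond forms or breaks: this is a rotation around the carbon-nitrogen bond in a tertiary amide. We mark the two groups on N6 and follow them. Before the turn C2 stands on the side of O3, and after the turn C4 does.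

The drawing leaves several things open, and we write them as questions. Does C1-N6 stretch during the turn? Does N6 stay spread out, or does it fold into a pyramid? Where do C2 and C4 go on the way? Does the thiophene ring stay put? What does the climb cost, and which minimum lies lower?

We take the answers in the order we asked them. Before the turn C1-N6 is 1.36 Å, at the saddle point 1.44 Å, after the turn 1.36 Å. Before the turn the angle sum at N6 is 357°, at the saddle point about 330°, after the turn 358°. Next we add the other bonds at C1. C1-O3 passes from 1.22 Å before the turn to 1.21 Å at the transition state and to 1.22 Å after the turn. Before the turn C1-C7 is 1.49 Å, at the transition state 1.47 Å, after the turn 1.49 Å.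

Now we follow the two groups on N6. At the transition state C2 and C4 straddle the carbonyl plane and lean toward O3. Just one of the two ways over the top was calculated. At the transition state the torsion angle O3-C1-N6-C4 comes to 53°; it is about 155° before the turn and about -5° after the turn. At the transition state the dihedral angle O3-C1-N6-C2 comes to -70°; it is about -5° before the turn and about 160° after the turn. We move across to the thiophene end. The group joined through C1-C7 turns as well: at the transition state the departure from flat about C1-C7 comes to about 5°; it is about 30° before the turn and about 45° after the turn. The potential stands in for ωB97M-V/def2-TZVPD. That leaves the energies for the last corner of the board.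

Counting starts at the starting minimum, with gas-phase electronic energy. The path climbs to a saddle point 10.1 kcal/mol above the start. The path was followed from one starting conformer. The second minimum sits 1.7 kcal/mol above the first, and from there we read off a barrier of 8.4 kcal/mol for the way back.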